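A: The forecaster saw this drawing, with the changing bonds marked: `c12c(c(nn2[c:8]([O:2][CH2:1][CH:7]=[CH2:9])[cH:3]c(C)n1)N1CCCCC1)C#N>>[CH:7](=[CH2:1])[CH2:9][C@@H:3]1[C:8](=[O:2])n2nc(c(c2N=C1C)C#N)N1CCCCC1`. It saw no number of the calculation.

B: What does the drawing itself say?

A: As drawn, the step is a Claisen shift of an allyl aryl ether.

B: Read the atoms for me.

A: In the reactant O2 joins ring carbon C8 to C1 of the allyl group, and C9 is the alkene end of that group. C3 is the ring carbon next to C8. C1-O2 breaks and C9-C3 forms. O2-C8 turns into a double bond, and C8-C3 becomes single. In the allyl part C7-C1 turns into a double bond and C9-C7 turns into a single bond.

B: What height did the forecaster reason toward?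

A: The forecaster reasoned that the main cost lies in disrupting the aromatic character of the six-membered ring. It thought that this fused, azine-like ring has less to lose than benzene. It argued that the developing carbonyl group should be amide-like and give some compensation. The forecaster reasoned that the cyano group should make the ring a better leaving fragment. It concluded that the barrier should sit somewhat under that of a plain allyl phenyl ether.

B: And the two distances?

A: The forecaster reasoned that the oxygen-bound fragment is a good electron sink, so it expected a strongly stretched C1-O2. It expected a long C9-C3, since the ring carbon should give up its aromatic character only reluctantly.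

B: Now the calculation. How high does the barrier lie?

A: The geometries and energies are those of a neural network potential, OrbMol v2. Energies are gas-phase electronic energy, measured from the minimum at the start of the path. This step has a barrier that comes to 29.4 kcal/mol. The blind guess of 31.0 kcal/mol for the barrier turned out 1.6 kcal/mol too high. One initial conformer underlies the barrier.

B: And the energy of the product?

A: Next comes a -6.3 kcal/mol reaction energy from the first minimum to the last.

B: Now the saddle point itself.

A: The bond orders are Wiberg values, from GFN2-xTB. The two bonds drawn as breaking and forming show a C1-O2 bond order of 0.35 in the transition structure and a C9-C3 bond order of 0.30. Around the ring carbon and the oxygen stand a C8-C3 bond order of 1.25 and an O2-C8 bond order of 1.44. The allyl part shows a C7-C1 bond order of 1.42 and a C9-C7 bond order of 1.52.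

B: What are the distances for the carbon-oxygen bond that breaks?

A: The calculation sets a C1-O2 distance of 1.46 Å at the reactant end of the path beside C1-O2 of length 2.00 Å at the transition state. The guess of 2.10 Å for C1-O2 ended up 0.10 Å too long.

B: And the new carbon-carbon bond?

A: The optimised structures show C9-C3 at 1.56 Å at the end of the path beside C9-C3 at 2.26 Å at the saddle point. The forecast of 2.30 Å for C9-C3 came out 0.04 Å too long. The potential approximates ωB97M-V with def2-TZVPD. To agree with DFT on like steps, the energy of the saddle point was lowered by three tenths of a kcal/mol.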